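The forecaster saw the drawn structures, the bonds that change, the boat shape of the path and the question asked; it saw no energy, no length and no bond order. The reactant `CC(C)C/[CH:3]=[CH:8]/[O:2][CH2:9]/[CH:5]=[CH:6]/C` holds a chain of six atoms that runs from C3 through C8 and O2 to C9, C5 and C6. In the product `CC(C)C[C@H:3]([C@H:6](C)[CH:5]=[CH2:9])[CH:8]=[O:2]` the two ends of that chain are joined. C3-C6 forms and O2-C9 breaks. C8-O2 rises to a double bond, and so does C9-C5. C3-C8 drops to a single bond, and so does C5-C6. C3 bears an isobutyl group and C6 a methyl group, so the new bond joins two carbon atoms that each carry an alkyl group. C8 ends as the carbon of an aldehyde, and C9 ends as the methylene end of a vinyl group.

The forecaster reasoned that all six changes would happen in one cyclic event without an intermediate. It reasoned that the boat would eclipse the connecting units and would cost torsional energy. The forecaster thought that the isobutyl and methyl groups would come into closer contact in the boat than in the alternative shape. The forecaster concluded that the barrier should stand above that of the unsubstituted parent and above that of the chair. For the geometry the forecaster pictured a carbon-oxygen bond that would be stretched beyond a normal single bond yet still short of being severed. The new carbon-carbon bond was expected to be only partly made, and the forecaster thought that the boat would open the forming side somewhat further. The forecaster judged that breaking and making would each stand about midway, and it reasoned that the carbonyl group and the new alkene would be only partly developed. From this the forecaster inferred a central transition state.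

The calculation locates a saddle point in which the reacting atoms form a ring of six atoms, a boat, with a single imaginary frequency of 349i cm-1. The bond to be made comes first in the geometry. The optimised structure has C3-C6 at 2.48 Å at the transition state, against C3-C6 at 1.57 Å at the product end of the path. The blind forecast of 2.30 Å for C3-C6 at the transition state was 0.18 Å too short. The bond to be given up starts as O2-C9 at 1.42 Å at the reactant end of the path, and the saddle point shows O2-C9 at 2.06 Å at the transition state. On this distance, the forecast of 2.00 Å for O2-C9 was 0.06 Å too short, which counts as a hit. In the motion across the saddle point, O2-C9 makes up 64% of the stretching of the two forming and breaking bonds in the imaginary mode.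

The next question is how high the saddle point lies. For all that concerns energy, the level is ωB97M-V/def2-TZVP//B3LYP-D3(BJ)/def2-SVP in the gas phase and the energies are given in electronic energy, unless something else is named; a barrier is counted from the reactant at its lowest located minimum. The climb comes out as a 36.9 kcal/mol barrier in electronic energy above the reactant at its lowest located minimum at ωB97M-V/def2-TZVP//B3LYP-D3(BJ)/def2-SVP in the gas phase. The blind forecast of 33.0 kcal/mol for the barrier in electronic energy above the reactant at its lowest located minimum at ωB97M-V/def2-TZVP//B3LYP-D3(BJ)/def2-SVP in the gas phase was 3.9 kcal/mol too low. The two sides of the equation are linked by a reaction energy in electronic energy between the separate, relaxed molecules of the two sides at ωB97M-V/def2-TZVP//B3LYP-D3(BJ)/def2-SVP in the gas phase that comes to -15.4 kcal/mol.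

What remains is how far the bonds have come at the saddle point. Here the bond orders are of Wiberg's kind, in the IAO basis and the charges are IAO charges, at B3LYP-D3(BJ)/def2-SVP. The computed structure shows C3-C6 with a bond order of 0.28 at the transition state and O2-C9 with a bond order of 0.32. The four bonds of the ring that only change their order are C8-O2 with a bond order of 1.46, C9-C5 with a bond order of 1.47 and C3-C8 with a bond order of 1.45, and then C5-C6 with a bond order of 1.47. In terms of progress, C3-C6 has covered 29% of the way to its product bond order, while O2-C9 has covered 66% of the way to its product bond order. Against the forecast that each would stand about midway, making falls short of that mark and breaking lies beyond it. In addition, on average the two forming and breaking bonds stand at 48% of their change in bond order. As to the place of the saddle point on the path, the blind forecast that the transition state would be central holds: the transition state is central.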